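`CC(=O)[N:5]=[S@:1](c1ccccc1)[CH2:3][C:7](C#N)=[CH2:2]`

On the left of the drawing, sulfur S1 carries a phenyl ring, a double bond to N5 and a single bond to the methylene carbon C3; N5 bears an acetyl group, and C3 is attached to C7, which holds a cyano group and a double bond to the terminal methylene carbon C2: `CC(=O)[N:5]=[S@:1](c1ccccc1)[CH2:3][C:7](C#N)=[CH2:2]>>CC(=O)[N:5]([CH2:2][C:7](C#N)=[CH2:3])[S:1]c1ccccc1`. The step drawn here, read from left to right, is a [2,3] rearrangement of an allyl sulfilimine to an N-allyl sulfenamide. The reactant, `[CH2:2]=[C:7](C#N)[CH2:3][S@:1](=[N:5]C(C)=O)c1ccccc1`, is an open-chain molecule (apart from its phenyl ring) with no formal charges drawn, in which S1 has three partners and a defined configuration. The product, `[CH2:3]=[C:7](C#N)[CH2:2][N:5]([S:1]c1ccccc1)C(C)=O`, is an isomer of the reactant, also open-chain apart from its phenyl ring. Its N5 has three partners: the carbonyl carbon of the acetyl group, S1 and C2. S1 has two partners on this side, N5 and the phenyl ring, and its drawing carries no stereo mark. C2-N5 is the new bond on the product side, and C3-S1 is gone. The sulfur-nitrogen bond is drawn double on the left and single on the right. C2-C7 drops to a single bond, and C7-C3 rises to a double bond. C3 is the terminal methylene carbon of the product, while C2 is a methylene carbon between N5 and C7. The carbon that gains the bond to nitrogen and the carbon that loses the bond to sulfur are the two ends of one three-carbon unit, with C7 at its centre. One set of geometries, optimised at B3LYP-D3(BJ)/def2-SVP, serves both levels; all energies are electronic energies in the gas phase; a reaction energy is the difference between the reactant and the product, each at its lowest located minimum. The reaction energy of this step is -29.3 kcal/mol at B3LYP-D3(BJ)/def2-SVP, -22.8 kcal/mol at ωB97M-V/def2-TZVP, a shift of +6.5 kcal/mol. For this class (70 counted steps), the median shift is +6.8 kcal/mol, with eight of ten between +5.8 kcal/mol and +8.2 kcal/mol; this step, one of those counted, lies inside that span. As to a further step of the class, add 6.8 kcal/mol to the value at B3LYP-D3(BJ)/def2-SVP, and the result estimates that step's reaction energy at ωB97M-V/def2-TZVP, allowing 1.4 kcal/mol, that span's farthest reach from its median; such a margin covers the move from one level to the other and says nothing of the error left at the second. Applied to this step, the rule turns -29.3 kcal/mol into -22.5 kcal/mol (plus 6.8 kcal/mol), against -22.8 kcal/mol at ωB97M-V/def2-TZVP, a gap of 0.3 kcal/mol, inside the margin; the rule aside, 6.5 kcal/mol separates the value at B3LYP-D3(BJ)/def2-SVP from the value at ωB97M-V/def2-TZVP.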